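`CNC(=O)[C@H]1C[C@H:6]2[CH:7]=[C:1](C(=O)OC)[C@@H:2]1[O:4][C:8]2=O`

The bonds at stake, to be made or broken, are C6-C8 and C2-O4, in this reaction: `CNC(=O)[C@H]1C[C@H:6]2[CH:7]=[C:1](C(=O)OC)[C@@H:2]1[O:4][C:8]2=O>>CNC(=O)[C@H]1C[CH:6]=[CH:7][C:1](C(=O)OC)=[CH:2]1.O=[C:8]=[O:4]`. As drawn, from left to right, this step is a retro-Diels-Alder loss of carbon dioxide from the bicyclic adduct of a 2-pyrone and an alkene. The reactant is a six-membered carbon ring made of C2, C1, C7, C6 and two unlabelled carbons. C2 and C6 lie opposite each other in that ring and are spanned by a bridge of two atoms, O4 and C8. The bridge is a lactone: O4 is the oxygen on C2, and C8 is the carbonyl carbon on C6, with its own carbonyl oxygen. C7 and C1 share the one carbon-carbon double bond of the reactant. C1 bears the methyl ester group and C7 bears a hydrogen. C2 bears a hydrogen, and its other ring neighbour is the carbon with the methylamide group. C6 bears a hydrogen, and its other ring neighbour is a methylene carbon. No bond has to be made between atoms that were apart. C6-C8 and C2-O4 break, and the whole bridge leaves as carbon dioxide, in which O4-C8 rises to a double bond. In the remaining ring, C6-C7 and C1-C2 rise to double bonds and C7-C1 drops to a single bond, which gives a conjugated ring diene. Counted from the reactant at its lowest located minimum: electronic energies, gas phase, geometries from B3LYP-D3(BJ)/def2-SVP throughout. From B3LYP/def2-SVP to B3LYP-D3(BJ)/def2-SVP this step's barrier goes from 32.3 kcal/mol to 33.8 kcal/mol: by +1.5 kcal/mol. That move has a median of -0.3 kcal/mol in its class (244 steps computed alike) and runs from -0.7 kcal/mol to +0.2 kcal/mol in eight of ten: this step lies over the upper end of that span. A small median move, -0.3 kcal/mol: the allowance is what to mind; what carries over to a next step computed alike is the barrier at B3LYP/def2-SVP plus the class's median, with an allowance of 0.5 kcal/mol, as an estimate of the barrier at B3LYP-D3(BJ)/def2-SVP: the sum lay that near in eight of ten or more of the steps counted. This step's own barriers, 32.3 kcal/mol at B3LYP/def2-SVP and 33.8 kcal/mol at B3LYP-D3(BJ)/def2-SVP, differ by 1.5 kcal/mol; the sum with the median, 32.0 kcal/mol, is 1.8 kcal/mol off, outside the allowance; on this step the median added makes the miss larger, not smaller. This step belongs to the 244 steps counted.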